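`Br[C:3]#[N+:5][O-:4].FC(F)(F)/[N:2]=[CH:9]/c1ccccc1`

A bromine atom sits on C3, the carbon at one end of the nitrile oxide, and a trifluoromethyl group sits on N2 of the imine, next to C9, which carries a hydrogen and a phenyl group; the reaction as drawn is `Br[C:3]#[N+:5][O-:4].FC(F)(F)/[N:2]=[CH:9]/c1ccccc1>>FC(F)(F)[N:2]1[C:3](Br)=[N:5][O:4][C@H:9]1c1ccccc1`. The step drawn here, read from left to right, is a 1,3-dipolar cycloaddition of a nitrile oxide to an imine.

The nitrile oxide, `[O-:4][N+:5]#[C:3]Br`, is bromonitrile oxide: a chain of C3, N5 and O4, with a triple bond between C3 and N5, a formal positive charge on N5 and a formal negative charge on O4. The imine, `FC(F)(F)/[N:2]=[CH:9]/c1ccccc1`, has its double bond between N2 and C9. N2 carries the trifluoromethyl group and C9 the phenyl group, and these two atoms are the ones that receive the two ends of the chain. C3 bonds to N2, and O4 bonds to C9. Two new bonds thus form, C3-N2 and O4-C9, and none breaks. C3-N5 drops to a double bond, and N2-C9 drops to a single bond. At the saddle point the reacting atoms form a ring of five atoms.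

The product, `FC(F)(F)[N:2]1[C:3](Br)=[N:5][O:4][C@H:9]1c1ccccc1`, holds a new five-membered ring closed by C3-N2 and O4-C9, and its drawn structure carries no formal charges. In it, C3 bears the bromine atom, a double bond to N5 and the new bond to N2. N2 bears the trifluoromethyl group and single bonds to C3 and C9. C9 is now a stereocentre, drawn as one enantiomer, and bears the hydrogen, the phenyl group, N2 and O4.

Barriers from the separated molecules, in electronic energy, in the gas phase, on geometries optimised at B3LYP-D3(BJ)/def2-SVP. -3.7 kcal/mol: by so much this step's barrier moves from M06-2X/def2-TZVP, 13.3 kcal/mol, to ωB97M-V/def2-TZVP, 9.6 kcal/mol. In its class, 57 steps computed alike, the same change comes to -2.5 kcal/mol in the median and to between -3.3 kcal/mol and -1.6 kcal/mol in eight of ten: this step lies under the lower end of that span. In eight of ten or more of these steps the class's median, added to the barrier at M06-2X/def2-TZVP, gave the barrier at ωB97M-V/def2-TZVP to within 0.9 kcal/mol: on a next step of the class computed alike allow for that much. For this step the sum is 10.8 kcal/mol and the barrier at ωB97M-V/def2-TZVP 9.6 kcal/mol: 1.2 kcal/mol apart, outside the allowance; with nothing added the two barriers lie 3.7 kcal/mol apart; this step is one of the 57 steps counted.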